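Two bonds have to be made in `C[CH:8]=[N+:4]=[N-:3].C[CH:7]=[S:2]>>C[C@H:8]1[N:4]=[N:3][C@@H:7](C)[S:2]1`: C8-S2 and N3-C7. The step drawn here, read from left to right, is a 1,3-dipolar cycloaddition of a diazo compound to a thiocarbonyl group. The diazo compound `C[CH:8]=[N+:4]=[N-:3]` carries a methyl group and a hydrogen on C8, which is doubly bonded to N4; N4 bears the formal positive charge, and the terminal N3 bears the formal negative charge. The thiocarbonyl compound `C[CH:7]=[S:2]` carries a methyl group and a hydrogen on C7, which is doubly bonded to S2. The right side holds one molecule, `C[C@@H:7]1[N:3]=[N:4][C@H:8](C)[S:2]1`, a five-membered ring of C8, N4, N3, C7 and S2 with no formal charges. In this ring, C8-N4 drops to a single bond, S2-C7 drops to a single bond, and a double bond joins N4 and N3. C8 and C7 are stereocentres, each drawn with a defined configuration. The two levels differ in how the energy is computed, not in the structures: the geometries are those of B3LYP-D3(BJ)/def2-SVP; each reaction energy is taken between the separate, relaxed molecules of the two sides; all energies are electronic energies in the gas phase. This step's reaction energy is -35.1 kcal/mol at B3LYP-D3(BJ)/def2-SVP and -32.9 kcal/mol at B3LYP-D3(BJ)/def2-TZVP, a shift of +2.2 kcal/mol. Among the 71 steps counted for this class, the shift has its median at +3.5 kcal/mol; +2.7 kcal/mol to +4.6 kcal/mol holds eight of ten; this step is among those counted and lies under that span. For a further step in this class, add 3.5 kcal/mol to its reaction energy at B3LYP-D3(BJ)/def2-SVP to estimate the one at B3LYP-D3(BJ)/def2-TZVP, give or take 1.1 kcal/mol (how far that span reaches from its median); the margin is on the shift between the two levels alone, not on how accurate either level is. For this step the rule yields -35.1 kcal/mol plus 3.5 kcal/mol, that is -31.6 kcal/mol, where B3LYP-D3(BJ)/def2-TZVP gives -32.9 kcal/mol, a gap of 1.3 kcal/mol, outside the margin. B3LYP-D3(BJ)/def2-TZVP puts this step's reaction energy too high: on the same geometries ωB97M-V/def2-TZVP gives -40.9 kcal/mol.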